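Question: for the step `C[C:8]1=[N+:4]([O-:2])CCC1.c1cc(C[C:1]#[CH:9])co1>>C[C@@:8]12CCC[N:4]1[O:2][C:1](Cc1ccoc1)=[CH:9]2`, how high is the barrier, how long are the two forming bonds at the transition state, and what is the look of that transition state?

The forecaster could see the structures, the bonds that change, the level, the medium and what was asked, and it saw no number of the calculation. As drawn, from left to right, this step is a 1,3-dipolar cycloaddition of a nitrone to an alkyne. Partner A is `C[C:8]1=[N+:4]([O-:2])CCC1`, which bears O2, N4 and C8, and partner B is `[CH:9]#[C:1]Cc1ccoc1`, which bears C1 and C9. In partner A, C8 carries a methyl group and shares a five-membered ring with N4. C8 is double-bonded to N4, and N4 bears O2, with a positive formal charge on N4 and a negative one on O2. In partner B, C1 and C9 are joined by the triple bond. C9 is the terminal carbon, and C1 carries the methylene group that links the alkyne to a five-membered ring with one oxygen atom. Two bonds form, C8-C9 and O2-C1, and C8-N4 drops to a single bond and C9-C1 to a double bond.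

The forecaster reasoned that the remote ring group would leave the alkyne unactivated. It expected the methyl group on C8 to add a penalty and the alkyne to have to bend, and that both would push the barrier up. The forecaster reasoned that one transition state would carry both new bonds partly formed. It expected C8-C9 to be the shorter contact, because it judged C8 the softer end and C9 the more accessible site, and mistook C8 for the more nucleophilic end, which in a nitrone is the oxygen. O2-C1 should be the longer contact, since the forecaster judged oxygen the harder atom and C1 the substituted end. The forecaster pictured long bonds and reactant shapes only partly changed, and it concluded that the transition state would be early.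

The optimised saddle point has C8-C9 at 2.15 Å at the transition state. The forecast of 2.18 Å for C8-C9 is 0.03 Å longer than the calculated value and counts as a hit. On the oxygen side stands O2-C1 at 2.14 Å. The forecast of 2.32 Å for O2-C1 is 0.18 Å longer than the calculated value. For scale, the path ends with C8-C9 at 1.51 Å at the product end of the path and O2-C1 at 1.36 Å.

How far have the bonds come? By bond order is meant the Wiberg bond order in the IAO basis, by charge the IAO charge, at B3LYP-D3(BJ)/def2-SVP. The saddle point carries a C8-C9 bond order of 0.35 at the transition state and an O2-C1 bond order of 0.30, and the bonds within the partners stand at a C8-N4 bond order of 1.32, a C9-C1 bond order of 2.47 and an N4-O2 bond order of 1.22. C8-C9 has made 36% of its change in bond order, and O2-C1 has made 28% of its change in bond order. The two forming bonds have made 32% of their change in bond order on average. The calculation also has a synchronicity of 0.89 at the transition state. Along the path the bonds change in one stage. Turning to the look of the transition state, the blind forecast that the transition state would be early holds: the transition state is early.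

Among the frontier orbitals, the gap from the HOMO of partner A to the LUMO of partner B at B3LYP-D3(BJ)/def2-SVP, 5.7 eV, is smaller than the gap from the HOMO of partner B to the LUMO of partner A at B3LYP-D3(BJ)/def2-SVP, 6.2 eV. Partner A has given up 0.05 e of charge at the transition state, and partner B has taken up 0.05 e of charge at the transition state.

Now the height of the step. Energies are given in electronic energy at ωB97M-V/def2-TZVP//B3LYP-D3(BJ)/def2-SVP in the gas phase and a barrier is counted from the separated molecules, unless something else is named. Each partner pays to change shape: the electronic distortion energy of partner B at B3LYP-D3(BJ)/def2-SVP in the gas phase, 12.3 kcal/mol, is smaller than that of partner A, 16.8 kcal/mol. The calculation also has an electronic interaction energy of -21.8 kcal/mol between the two distorted partners at the transition state at B3LYP-D3(BJ)/def2-SVP in the gas phase. The step as a whole comes to a -50.0 kcal/mol reaction energy at ωB97M-V/def2-TZVP//B3LYP-D3(BJ)/def2-SVP in the gas phase, in electronic energy, between the separate, relaxed molecules of the two sides. For the climb itself, one set of structures, the saddle point and the minima on both sides as optimised at B3LYP-D3(BJ)/def2-SVP, gives a barrier in electronic energy above the separated molecules in the gas phase of 7.2 kcal/mol at B3LYP-D3(BJ)/def2-SVP, 14.7 kcal/mol at M06-2X/def2-TZVP, 6.3 kcal/mol at PBE0-D3(BJ)/def2-SVP, 9.9 kcal/mol at ωB97X-D/def2-SVP and 12.6 kcal/mol at ωB97M-V/def2-TZVP. The blind forecast of 17.5 kcal/mol for the barrier in electronic energy above the separated molecules at ωB97M-V/def2-TZVP//B3LYP-D3(BJ)/def2-SVP in the gas phase lies 4.9 kcal/mol over the calculated value.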